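A forecaster given this step sees the structures, the bonds that change, the level of theory and the medium, and it sees no number from the calculation: no energy, no distance, no bond order. The reaction as drawn is `FC(F)[CH2:4][OH:6].Fc1cccc(C[CH:5]=[O:9])c1>>FC(F)[CH:4]=[O:6].Fc1cccc(C[CH2:5][OH:9])c1`. The step drawn here, read from left to right, is an uncatalysed transfer of two hydrogens from an alcohol to a carbonyl group. Partner A is `[OH:6][CH2:4]C(F)F`, which bears H6, C4, O6 and H4, and partner B is `[O:9]=[CH:5]Cc1cccc(F)c1`, which bears C5 and O9. In the drawing, C4 carries O6 and H4 and stands next to a carbon with two fluorines, while C5 is a carbonyl carbon joined through one methylene carbon to a benzene ring that bears one fluorine. H4 moves from C4 to C5 and H6 moves from O6 to O9. H4-C4 and O6-H6 break, H4-C5 and H6-O9 form, C4-O6 rises to a double bond and C5-O9 drops to a single bond.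

The forecaster pictured H4 travelling as a hydride and H6 as a proton, with no metal or catalyst to help. The forecaster reasoned that C4 would become electron-poor as H4 departs with its electron pair. The two fluorines on the neighbouring carbon were expected to resist that loss of electrons. The forecaster judged that the same fluorines would make the new carbonyl at C4 worth less than the carbonyl lost at C5. The product side should then lie above the reactant side, and that imbalance should shift the transition state toward the products. The forecaster concluded that the transition state would be late, with H4-C4 strongly stretched and H4-C5 already short. The forecaster reasoned that the fluorines would push the free-energy barrier upward among uncatalysed transfers in the gas phase. The forecaster inferred from this a figure for that barrier and one distance each for H4-C4 and H4-C5.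

The calculation locates a saddle point with a single imaginary frequency of 1409i cm-1, and the path has a single stage. The geometry of the two carbon-hydrogen contacts comes up for inspection at once. At C4, the optimised structure takes H4 from H4-C4 measuring 1.11 Å at the reactant end of the path to H4-C4 measuring 1.34 Å at the transition state. The forecast of 1.45 Å for H4-C4 came out 0.11 Å too long. On the C5 side, the path ends at H4-C5 measuring 1.11 Å at the product end of the path, and the saddle point stands at H4-C5 measuring 1.36 Å at the transition state. The forecast of 1.30 Å for H4-C5 came out 0.06 Å too short, which counts as a hit. For H6, the saddle point has O6-H6 measuring 1.26 Å and H6-O9 measuring 1.13 Å.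

The bond orders are of Wiberg's kind, in the IAO basis and the charges are IAO charges, at B3LYP-D3(BJ)/def2-SVP. The two bonds to H4 show H4-C4 with a bond order of 0.47 at the transition state and H4-C5 with a bond order of 0.45. The two bonds to H6 show O6-H6 with a bond order of 0.37 and H6-O9 with a bond order of 0.50. The two bonds between carbon and oxygen show C4-O6 with a bond order of 1.35 and C5-O9 with a bond order of 1.30. Measured against the ends of the path, H4-C4 has covered 50% of the way to its product bond order, and H4-C5 has covered 48% of the way to its product bond order. At the transition state, H4-C4 and H4-C5 are about equally far along. For the other hydrogen, O6-H6 has covered 56% of the way to its product bond order at the transition state, and H6-O9 has covered 57% of the way to its product bond order. H6-O9 and O6-H6 are about equally far along at the transition state. On average the four forming and breaking bonds stand at 53% of their change in bond order at the transition state, and the structure shows a synchronicity of 0.95 at the transition state. The blind forecast that the transition state would be late does not hold: this is a central transition state.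

Two gaps can be drawn between the frontier orbitals of the separated partners. The gap from the HOMO of partner A to the LUMO of partner B at B3LYP-D3(BJ)/def2-SVP, 6.7 eV, is smaller than the gap from the HOMO of partner B to the LUMO of partner A at B3LYP-D3(BJ)/def2-SVP, 8.3 eV.

Energy comes after geometry. Here the level is ωB97M-V/def2-TZVP//B3LYP-D3(BJ)/def2-SVP in the gas phase, energies are told in free energy (low modes after Grimme, 1 atm) and a barrier is measured from the separated molecules, save where something else is named. The saddle point can be split into two distorted partners and the interaction between them. The 57.9 kcal/mol of electronic energy to distort partner A, the 16.4 kcal/mol of electronic energy to distort partner B and the electronic interaction energy of -53.4 kcal/mol between them add up to the barrier of 20.9 kcal/mol in electronic energy above the separated molecules at B3LYP-D3(BJ)/def2-SVP in the gas phase. The free-energy barrier comes last. On the geometries optimised at B3LYP-D3(BJ)/def2-SVP, the saddle point's and those of the minima on both sides, the barrier in free energy (low modes after Grimme, 1 atm) above the separated molecules in the gas phase comes to 32.2 kcal/mol at B3LYP-D3(BJ)/def2-SVP, 34.9 kcal/mol at B3LYP-D3(BJ)/6-31G(d), 39.0 kcal/mol at B3LYP-D3(BJ)/def2-TZVP, 30.5 kcal/mol at PBE0-D3(BJ)/def2-SVP and 42.6 kcal/mol at ωB97M-V/def2-TZVP. The blind forecast of 40.0 kcal/mol for the barrier in free energy (low modes after Grimme, 1 atm) above the separated molecules at ωB97M-V/def2-TZVP//B3LYP-D3(BJ)/def2-SVP in the gas phase came out 2.6 kcal/mol too low.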